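The bonds to be made and broken can be read from the labels of the drawn reaction: `C(Oc1ccc(cc1)[C@@H](C1CC1)[OH:6])c1cccnc1.CN(C)c1cc[n+:1]([C:7](=O)C)cc1.C(C)(=O)[O-:8]>>c1ccc(cn1)COc1ccc(cc1)[C@H]([O:6][C:7](=O)C)C1CC1.[OH:8]C(=O)C.c1cc(cc[n:1]1)N(C)C`. O6-C7 forms and H6-O8 forms; C7-N1 breaks and O6-H6 breaks. The change drawn is an acyl transfer from an acyl pyridinium ion to an alcohol, with a carboxylate taking the proton.

Which groups sit on the reacting atoms? O6 is the hydroxyl oxygen of the substrate, and the carbon that bears it also carries a cyclopropyl group and a benzene ring. C7 is the carbonyl carbon of the acetyl group and is bonded to N1, the ring nitrogen that bears the formal positive charge in the acetyl dimethylaminopyridinium. O8 is the acetate oxygen with the formal negative charge. The pyridine ring of the substrate and its ether link lie outside the list of changing bonds.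

Where does H6 stand between its two oxygens? The substrate holds H6 on O6, with O6-H6 of length 1.00 Å at the reactant end of the path. Between the two oxygens, the calculation shows O6-H6 of length 1.17 Å in the transition state and H6-O8 measuring 1.25 Å in the transition structure. The acid on the product side shows an H6-O8 length of 0.98 Å at the path's product end.

Where does C7 stand between O6 and N1? The acetyl group sits on the ring nitrogen with a C7-N1 distance of 1.48 Å at the path's start. Around C7, the computed structure shows C7-N1 of length 1.52 Å in the transition structure and O6-C7 measuring 2.03 Å in the transition structure. The acetylated product carries an O6-C7 length of 1.36 Å at the path's end.

Which of the four bonds has changed, and how far? GFN2-xTB provided the Wiberg bond orders. Around C7 there is a bond order of 0.84 for C7-N1 at the saddle point and a bond order of 0.28 for O6-C7. Around H6 there is a bond order of 0.44 for O6-H6 and a bond order of 0.38 for H6-O8.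

What is the barrier, and where does the step finish in energy? The source of both geometries and energies is a neural network potential named OrbMol v2. The potential approximates ωB97M-V with def2-TZVPD. A small network taught on like steps at the potential's target DFT level adjusted the electronic energies and left the geometries unchanged. Barriers count from the starting minimum, as gas-phase electronic energy; at the start of the path the molecules lie together as a single complex. The calculation shows a 5.3 kcal/mol barrier. For the whole step there is a -17.4 kcal/mol reaction energy, between the path's two minima, where the products remain together as one complex. The barrier counts from a single arrangement and conformer of the partners, and a lower one is not ruled out. Zero-point energy is not part of the electronic energies, while a hydrogen moves in this step. At the end of this path the pyridine has left the carbon; a shallow tetrahedral adduct on the way is not ruled out at the reference level.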